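Two bonds have to be made in `C=C/[CH:9]=[N+:2](/C)[CH2-:8].C[C:3](CC#N)=[CH2:4]>>C=C[C@H:9]1[N:2](C)[CH2:8][CH2:4][C@@:3]1(C)CC#N`: C9-C3 and C8-C4. No bond has to break. C3-C4 and N2-C9 each drop to a single bond. The step drawn here, read from left to right, is a 1,3-dipolar cycloaddition of an azomethine ylide to an alkene.

I read the partners one at a time. In `C=C/[CH:9]=[N+:2](\[CH2-:8])C`, N2 carries the formal plus charge and a methyl group, and it has a double bond to C9. C8 is a methylene end with the formal minus charge, bonded to N2. C9 carries a vinyl group. That partner is settled. In `[CH2:4]=[C:3](C)CC#N`, C3 carries a methyl group and a cyanomethyl group, and C4 is a bare methylene end. So C9 goes onto C3, and C8 goes onto C4. I note that and move on.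

Now the other side of the arrow. The product `C=C[C@H:9]1[N:2](C)[CH2:8][CH2:4][C@@:3]1(C)CC#N` holds a five-membered ring. N2 sits in that ring with no formal charge and keeps its methyl group. C3 now has four carbon neighbours. C9 keeps its vinyl group. The cyano group shows no drawn change. The calculation takes the endo transition state, with the methyl group as reference.

I fix my terms and then walk the path. Here energies are given in electronic energy at B3LYP-D3(BJ)/def2-SVP in the gas phase and a barrier is counted from the complex of the two partners, unless something else is named. Likewise, bond orders are Wiberg bond orders in the IAO basis.

I watch C9-C3 and C8-C4. 3% into the stretch of the path in which the bonds change, the electronic energy at B3LYP-D3(BJ)/def2-SVP in the gas phase stands at 2.1 kcal/mol above the complex of the two partners; C9-C3 is 3.02 Å long (bond order 0.05), C8-C4 is 2.67 Å long (0.10).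

Where does the transition state lie? The transition state comes at 31% of the stretch of the path in which the bonds change.

How high is it? The calculation gives a 6.0 kcal/mol barrier at B3LYP-D3(BJ)/def2-SVP in the gas phase, in electronic energy, above the complex of the two partners. Right beside it stands an 8.6 kcal/mol barrier at ωB97M-V/def2-TZVP//B3LYP-D3(BJ)/def2-SVP in the gas phase, in electronic energy, above the complex of the two partners.

How far have the two forming bonds come at that saddle point? At the transition state the two forming bonds stand, on average, at 27% of their change in bond order; under 40% counts as early and over 60% as late, so it is early; the per cent of the stretch measures something else, the place on the way.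

Do C9-C3 and C8-C4 change together or one after the other? Along the path C8-C4 changes before C9-C3. I give each bond its own mark on the path. C8-C4 has made half of its change by 38% of the stretch of the path in which the bonds change, and C9-C3 has made half of its change by 61% of that stretch. I commit to one plain statement on the shape: the path runs in one stage.

Now I go back to C8-C4 and C9-C3. 51% into the stretch of the path in which the bonds change, the electronic energy at B3LYP-D3(BJ)/def2-SVP in the gas phase stands at 1.4 kcal/mol below the complex of the two partners; C9-C3 is 2.54 Å long (bond order 0.39), C8-C4 is 1.84 Å long (0.76).

From here, the path goes on beyond the point at 51% of that stretch: the energy there is still 48.8 kcal/mol above the minimum at the product end of the path. The computed step carries a reaction energy of -50.2 kcal/mol at B3LYP-D3(BJ)/def2-SVP in the gas phase, in electronic energy, between the minima at the two ends of the path. For steps of this kind the more reliable ωB97M-V/def2-TZVP puts the reaction energy about 9 kcal/mol lower than B3LYP-D3(BJ)/def2-SVP does, which would make it about -59 kcal/mol for this step.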